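`C=[C:8](N)[C:2](C)(C)[C-:5]=[NH2+:4]`

Two methyl groups sit on C2, and an amino group and a methylene end sit on C8, the neighbour of C2, in the step drawn as `C=[C:8](N)[C:2](C)(C)[C-:5]=[NH2+:4]>>C=[C:8](N)[C:5]([NH2:4])=[C:2](C)C`. What changes in this step is this: a carbon-carbon bond forms, a carbon-carbon bond breaks, a carbon-carbon single bond becomes a double bond and a carbon-nitrogen double bond becomes a single bond; the class of this step holds steps that start from one molecule, taken from a public data set and computed anew, that share one pattern of such changes with it. For the class it counts which bonds change and which of them share an atom, nothing else in the molecule; no member has more than 10 non-hydrogen atoms. C2 is bonded to four carbons: the two methyl carbons, C8 and C5. C5 carries no hydrogen; its two neighbours are C2 and N4, and it is drawn with a formal negative charge. N4 bears two hydrogens and a formal positive charge, and a double bond joins it to C5. The unit of C8 with its amino group and methylene end changes its point of attachment: C5-C8 forms and C8-C2 breaks. In the same step C5-N4 drops to a single bond and C5-C2 rises to a double bond. At the saddle point C2, C5 and C8 form a ring of three atoms, and N4 lies outside it. The product is a neutral diene: C5 now bears C8, an amino group at N4 and a double bond to C2, and C2 bears the two methyl groups at the other end of that double bond. Both barriers are electronic energies in the gas phase, counted from the minimum at the reactant end of the path, on geometries from B3LYP-D3(BJ)/def2-SVP. +0.5 kcal/mol: by so much this step's barrier moves from B3LYP/def2-SVP, 33.6 kcal/mol, to B3LYP-D3(BJ)/def2-SVP, 34.1 kcal/mol. Its class, 137 steps computed alike, has a median of +0.2 kcal/mol for that change, with eight of ten from -0.4 kcal/mol to +0.6 kcal/mol: this step lies inside that span. A small median move, +0.2 kcal/mol: the allowance is what to mind; what carries over to a next step computed alike is the barrier at B3LYP/def2-SVP plus the class's median, with an allowance of 0.6 kcal/mol, as an estimate of the barrier at B3LYP-D3(BJ)/def2-SVP: of the steps counted, eight of ten or more bear that out. Taken as it is, this step's barrier at B3LYP/def2-SVP misses the one at B3LYP-D3(BJ)/def2-SVP by 0.5 kcal/mol; the class's median added gives a sum of 33.8 kcal/mol, 0.3 kcal/mol away: within the allowance. This step is one of the 137 steps counted.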